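At the reactant end of the path stand two separate molecules, and the step as drawn joins them: `C/[N+:3]([CH2-:5])=[CH:9]/[C:8](C)=[O:2].C[C:6]#[C:10]C=O>>C[N:3]1[CH2:5][C:10](C=O)=[C:6](C)[C@H:9]1[C:8](C)=[O:2]`

In the first molecule N3 carries a methyl group and the positive formal charge. It is bonded to the methylene carbon C5, which carries the negative formal charge, and to C9, a carbon with one hydrogen. C9 is bonded to C8, the carbon of an acetyl group, whose oxygen is O2. In the second molecule C6 and C10 share a triple bond. C6 bears a methyl group, and C10 bears a formyl group.

As drawn, from left to right, this step is a 1,3-dipolar cycloaddition of an azomethine ylide to an alkyne.

On the right of the drawing C5 is bonded to C10, and C9 is bonded to C6. The two new bonds are C9-C6 and C5-C10. The drawn product holds a five-membered ring with one nitrogen in it. Going round that ring, the atoms are N3, C5, C10, C6 and C9. C6-C10, a triple bond on the left, is a double bond on the right, and N3-C9, a double bond on the left, is a single bond on the right. The methyl groups on N3 and C6, the formyl group on C10 and the acetyl group on C9 remain on those atoms.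

Energies and bond orders now enter the account. The setting, unless another is named: electronic energy, B3LYP-D3(BJ)/def2-SVP, the gas phase; a barrier is measured from the complex of the two partners. The bond orders are of Wiberg's kind, in the IAO basis.

The two new bonds link four carbon atoms: C5, C6, C9 and C10. Where along the path does the transition state lie? 32% of the stretch of the path in which the bonds change lies before the transition state. At that place the distances to read are those between C9 and C6 and between C5 and C10. Once 32% of the stretch of the path in which the bonds change lies behind, the electronic energy at B3LYP-D3(BJ)/def2-SVP in the gas phase has come to 11.8 kcal/mol above the complex of the two partners; C9-C6 measures 2.23 Å (bond order 0.32), C5-C10 measures 2.45 Å (0.21).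

The energy of that saddle point is the next matter. How high does the transition state stand? In the calculation the climb comes out as a barrier of 11.8 kcal/mol in electronic energy above the complex of the two partners at B3LYP-D3(BJ)/def2-SVP in the gas phase. Beside it stands a barrier of 11.7 kcal/mol in electronic energy above the complex of the two partners at ωB97M-V/def2-TZVP//B3LYP-D3(BJ)/def2-SVP in the gas phase.

C9-C6 and C5-C10 are the bonds that close the ring. How far have they come at the transition state? The two forming bonds have made 26% of their change in bond order at the transition state, on average: by that measure (under 40% early, over 60% late) it is early; where it lies on the way, in per cent of the stretch, is another measure. The path has a single stage.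

Beyond the transition state the same four carbon atoms stay in view. What lengths and bond orders do C9-C6 and C5-C10 reach near the close of the stretch? Once 98% of the stretch of the path in which the bonds change lies behind, the electronic energy at B3LYP-D3(BJ)/def2-SVP in the gas phase has come to 36.7 kcal/mol below the complex of the two partners; C9-C6 measures 1.55 Å (bond order 0.94), C5-C10 measures 1.54 Å (0.95).

From the point at 98% of that stretch the energy has 22.4 kcal/mol yet to fall to the minimum at the product end of the path. For the whole step the calculation gives a reaction energy of -59.1 kcal/mol in electronic energy between the minima at the two ends of the path at B3LYP-D3(BJ)/def2-SVP in the gas phase.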